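`CC(=O)[N-:7][N+:6](C)=[CH2:5].c1csc([C:1]#[CH:8])c1>>CC(=O)[N:7]1[N:6](C)[CH2:5][C:1](c2cccs2)=[CH:8]1`

`CC(=O)[N-:7][N+:6](C)=[CH2:5].C[C:1]#[CH:8]>>CC(=O)[N:7]1[N:6](C)[CH2:5][C:1](C)=[CH:8]1`

Read from left to right, both reactions drawn here are of one class: each is a 1,3-dipolar cycloaddition of an azomethine imine to an alkyne.

The 2-thienyl member and the methyl member share one molecule, the azomethine imine. Its methylene end, C5, is doubly bonded to N6, which bears a methyl group and a formal positive charge. N6 is joined to N7, which bears an acetyl group and a formal negative charge. The partner in each member is a terminal alkyne with the triple bond C1-C8, where C8 carries a hydrogen atom. Two bonds form in each reaction: C5-C1 links the methylene end to the substituted alkyne carbon, and N7-C8 links the acetylated nitrogen to the terminal alkyne carbon. No bond breaks. C5-N6 drops to a single bond, and C1-C8 drops to a double bond. The one group that is changed stands on C1: a thiophene ring, attached through its carbon next to sulfur, in the 2-thienyl member, and a methyl group in the methyl member. C1 is itself a reacting atom, the one that gains the bond to C5. Each product is a neutral five-membered ring of two adjacent nitrogen atoms and three carbon atoms. In it, the double bond lies between C1 and C8, and C1 still bears the changed group.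

For either member a barrier is the height above the separated molecules; no lower barrier is named where the two lie within 1.0 kcal/mol; the kind of energy and the level stay the same throughout: electronic energy, at B3LYP-D3(BJ)/def2-SVP; each structure is the one optimised in the gas phase, with the solvent model added by a single-point calculation. In the gas phase, the 2-thienyl member has a barrier of 7.5 kcal/mol and the methyl member one of 8.7 kcal/mol: the 2-thienyl member has the lower barrier, by 1.2 kcal/mol. The barriers in a conductor-like polarizable continuum model of acetonitrile are 10.2 kcal/mol for the 2-thienyl member and 11.0 kcal/mol for the methyl member: the two lie 0.8 kcal/mol apart, too close to call. The change from the gas phase to the conductor-like model of acetonitrile moves the 2-thienyl member's barrier by +2.7 kcal/mol and the methyl member's by +2.3 kcal/mol; the gap between the two, counted as the methyl member's barrier less the 2-thienyl member's, changes from +1.2 kcal/mol to +0.8 kcal/mol, by 0.4 kcal/mol. Taking the counted pairs of the class together, 57 pairs of 70 reactions, the same change of medium moves a barrier by 2.3 kcal/mol in the median and a pair's gap by 0.5 kcal/mol, sizes without sign; eight of ten gaps move by 0.9 kcal/mol or less; counted over the 42 pairs whose gap is called in the gas phase: the same order in the conductor-like model of acetonitrile in 36, the other order in none, too close to call in 6; this pair is one of those counted. Where a further pair of the class comes in, the gap in the gas phase stands for the gap in the conductor-like model of acetonitrile, give or take 0.9 kcal/mol in eight cases of ten; against a gap's 0.5 kcal/mol, a barrier's own median move is 2.3 kcal/mol: twice as much or more; none of these numbers says how accurate the continuum model is. For this pair the gap's move is 0.4 kcal/mol: within the 0.9 kcal/mol that covers eight cases of ten; the 2-thienyl member has the lower barrier in the gas phase; in the conductor-like model of acetonitrile the two are too close to call.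

How often such an estimate holds was counted on some computed cases of the class; for further cases it may hold less often.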